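`C[S@:8](=[O:4])[CH2:7]/[CH:6]=[CH:2]/C(F)F`

Five atoms make up the ring in which the bonds change: C2, C6, C7, S8 and O4. The reaction as drawn runs `C[S@:8](=[O:4])[CH2:7]/[CH:6]=[CH:2]/C(F)F>>C[S:8][O:4][C@H:2](C(F)F)[CH:6]=[CH2:7]`. The step drawn here, read from left to right, is a [2,3]-sigmatropic rearrangement of an allylic sulfoxide or selenoxide (the Mislow-Evans type). On the left, S8 carries a methyl group, the oxygen O4 and the methylene carbon C7. C7 is joined to C6, and C6 is double-bonded to C2, which bears the difluoromethyl group and a hydrogen. On the right, O4 is bonded to both S8 and C2, S8 keeps its methyl group, and the double bond lies between C6 and C7, with C7 now a terminal methylene. C2 carries four different groups there: hydrogen, the difluoromethyl group, O4 and C6. The stereocentre at S8 on the left has gone, and C2 is a stereocentre on the right. Reading the two sides against each other, C2-O4 forms and C7-S8 breaks. In the drawing, C2-C6 drops to a single bond, C6-C7 rises to a double bond and S8-O4 drops to a single bond. So the oxygen O4 ends up on the carbon bearing the difluoromethyl group, and S8 keeps only its methyl carbon.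

Structures alone leave the cost of this step open, so the calculation comes in here. In what comes next, unless something else is named, an energy here is an electronic energy at B3LYP-D3(BJ)/def2-SVP in the gas phase, and a barrier is counted from the minimum at the reactant end of the path. Likewise, charges are IAO charges and bond orders are Wiberg bond orders in the IAO basis. Along the path the bonds change in one stage.

Take the atoms of the two changing bonds, C2 with O4 and C7 with S8, on the climb: at 49% of the stretch of the path in which the bonds change the electronic energy at B3LYP-D3(BJ)/def2-SVP in the gas phase is 11.2 kcal/mol above the minimum at the reactant end of the path, with C2-O4 at 2.16 Å (bond order 0.27), C7-S8 at 2.41 Å (0.42). Where does the transition state lie? The transition state comes at 57% of the stretch of the path in which the bonds change. How far have the two changing bonds got there, counted by bond order? The two forming and breaking bonds have made 47% of their change in bond order at the transition state, on average: by that measure (under 40% early, over 60% late) it is central; where it lies on the way, in per cent of the stretch, is another measure. How high is the climb? The calculation finds a barrier in electronic energy above the minimum at the reactant end of the path at B3LYP-D3(BJ)/def2-SVP in the gas phase that comes to 11.6 kcal/mol. Beside it stands a barrier in electronic energy above the minimum at the reactant end of the path at ωB97M-V/def2-TZVP//B3LYP-D3(BJ)/def2-SVP in the gas phase that comes to 24.7 kcal/mol.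

Beyond the saddle point, the atoms to watch are still C2, O4, C7 and S8: at 98% of the stretch of the path in which the bonds change the electronic energy at B3LYP-D3(BJ)/def2-SVP in the gas phase is 1.3 kcal/mol below the minimum at the reactant end of the path, with C2-O4 at 1.48 Å (bond order 0.88), C7-S8 at 2.91 Å (0.04). The point at 98% of that stretch is not the path's end: its energy stands 7.6 kcal/mol above the minimum at the product end of the path. The step has a reaction energy in electronic energy between the minima at the two ends of the path at B3LYP-D3(BJ)/def2-SVP in the gas phase that comes to -8.9 kcal/mol. Oxidised sulfur needs a larger basis than def2-SVP. With the geometries unchanged, a better level, ωB97M-V/def2-TZVP, gives this step a reaction energy of +0.9 kcal/mol. By experiment, the equilibrium between an allylic sulfoxide and its sulfenate usually lies on the side of the sulfoxide.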